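Two bonds are at stake in `c1cc(ccc1)C(C(OCc1[c:6]([O-:3])cccn1)=O)(c1ccccc1)C.[CH3:5][Cl:2]>>c1(COC(=O)C(c2ccccc2)(C)c2ccccc2)[c:6]([O:3][CH3:5])cccn1.[Cl-:2]`: O3-C5 forms and C5-Cl2 breaks. The substrate holds a six-membered ring with one ring nitrogen. On that ring C6 bears O3, which carries the formal negative charge. In the chloromethane C5 bears Cl2. In the products O3 is bonded to both C6 and C5 and is neutral as drawn, while Cl2 stands alone as chloride. The ester group appears on both sides as drawn. The change drawn is a halide displacement at carbon by an aryloxide. How high is the barrier of this step? In which kind of energy is it quoted, and from which zero on the reactant side? For this step, the zero is the separated molecules, in gas-phase electronic energy, except where stated. The coordinates and energies come from OrbMol v2, which is a neural network potential. The saddle point of this step carries a barrier that comes to 6.4 kcal/mol in electronic energy above the separate molecules. Next in line is free energy, which here includes a treatment of low modes. In the treatment after Grimme, the entropy of each vibration lies between that of a harmonic oscillator and that of a free rotor, the softer the vibration the closer to the rotor, while zero-point energy and enthalpy stay harmonic. The same saddle point then carries a barrier that comes to 19.0 kcal/mol in free energy (1 atm, 298 K, low modes treated after Grimme) above the separate molecules. Put as a shift, the barrier measured from the isolated molecules grows by 12.6 kcal/mol when free energy replaces electronic energy. The reactant side offers a second zero as well, the minimum that the two partners form as a pair. Here the saddle point carries a barrier that comes to 16.2 kcal/mol in electronic energy above the complex of the two partners. Counting from the complex of both partners instead of the separate molecules adds 9.8 kcal/mol to the electronic barrier. Beside these stands a barrier that comes to 18.0 kcal/mol in free energy above the complex of both partners. The path was traced from one initial conformer. The potential imitates ωB97M-V/def2-TZVPD.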